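Start with what the drawing shows. The diene `[CH2:6]=[CH:7][C:9](=[CH2:3])F` carries a fluorine on C9 and reacts through its two methylene ends, C3 and C6. The partner in the fluoro member is `[CH2:1]=[C:8](F)C(=O)OC`, with a fluorine and the ester group both on C8 and a bare methylene end at C1. The bromo member uses `[CH2:1]=[C:8](Br)C(=O)OC`, with bromine on C8 in place of that fluorine. In both reactions the new bonds C6-C1 and C3-C8 close a six-membered ring, and C7-C9 rises to a double bond, while C6-C7, C3-C9 and C1-C8 drop to single bonds. The one change sits directly on C8, an atom that gains a bond.

The forecaster reasoned that fluorine on C8 would feed lone-pair density into the double bond and partly cancel the pull of the ester group. Bromine would donate less into that double bond, and it should cope better with negative character arriving on C8. In the forecaster's view fluorine would also repel such character through its lone pairs. The forecaster expected a cost from the size of bromine as C3 comes in at C8, but it judged that the electronic advantage would outweigh this cost. The forecaster concluded that the bromo member would have the lower barrier, and it put a figure on the gap between the two.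

Unless something else is named, an energy here is an electronic energy at ωB97M-V/def2-TZVP on geometries from B3LYP-D3(BJ)/def2-SVP in the gas phase, and a barrier is counted from the separated molecules. On the direction of the effect, the blind forecast that the bromo member would have the lower barrier holds: the barrier in electronic energy above the separated molecules at ωB97M-V/def2-TZVP//B3LYP-D3(BJ)/def2-SVP in the gas phase for the fluoro member, 19.9 kcal/mol, is higher than that for the bromo member, 18.0 kcal/mol. The blind forecast of 2.0 kcal/mol for the gap by which the bromo member would lie below the other, both barriers taken in electronic energy above the separated molecules at ωB97M-V/def2-TZVP//B3LYP-D3(BJ)/def2-SVP in the gas phase, came out 0.1 kcal/mol too large, which counts as a hit. With bromine in place of fluorine on C8, the barrier in electronic energy above the separated molecules at ωB97M-V/def2-TZVP//B3LYP-D3(BJ)/def2-SVP in the gas phase of the bromo member lies 1.9 kcal/mol below that of the fluoro member. For comparison, the barrier in electronic energy above the separated molecules at B3LYP-D3(BJ)/def2-SVP in the gas phase for the fluoro member, 12.6 kcal/mol, is higher than that for the bromo member, 10.7 kcal/mol. As for where the step ends, the reaction energy in electronic energy between the separate, relaxed molecules of the two sides at ωB97M-V/def2-TZVP//B3LYP-D3(BJ)/def2-SVP in the gas phase for the fluoro member, -49.2 kcal/mol, and that for the bromo member, -49.9 kcal/mol, are about the same.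

Now the transition states, taken bond by bond. The charges are IAO charges and the bond orders are of Wiberg's kind, in the IAO basis, at B3LYP-D3(BJ)/def2-SVP. The bond that the change touches directly is C3-C8, and its partner in closing the ring is C6-C1. For these two bonds and the diene ends, the two members are about the same in the share of its change in bond order that C6-C1 has made, the share of its change in bond order that C3-C8 has made, the charge on C6 and the charge on C3, all at the transition state. Inside the bromo member, at the transition state of the bromo member, C6-C1 is further along than C3-C8. The transition state is early in both members.

What differs sits on the partner that carries the halogen. At C8, the carbon holding the halogen, the charge on C8 at the transition state of the bromo member, -0.12 e, is more negative than that at the transition state of the fluoro member, 0.23 e. At C1, the methylene end of that partner, the charge on C1 at the transition state of the fluoro member, -0.29 e, is more negative than that at the transition state of the bromo member, -0.25 e. Does the charge on C1 go along with the barrier here?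

In this pair the lower barrier in electronic energy above the separated molecules at ωB97M-V/def2-TZVP//B3LYP-D3(BJ)/def2-SVP in the gas phase goes with the less negative charge on C1 at the transition state.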